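`CCC[C:3]#[N+:4][N-:8]C.FC(F)(F)[C:2]#[N:7]`

You have two new bonds to make in this step, C3-N7 and N8-C2, and here they are in the drawing: `CCC[C:3]#[N+:4][N-:8]C.FC(F)(F)[C:2]#[N:7]>>CCC[c:3]1[n:4][n:8](C)[c:2](C(F)(F)F)[n:7]1`. None is drawn as breaking. Look at the two partners. On the left, C3 carries a propyl chain and a triple bond to N4, N4 bears a positive formal charge, and N8 bears a negative one and a methyl group. On the right, C2 carries the trifluoromethyl group and a triple bond to N7. Once C3 is joined to N7 and N8 to C2, the chain of three atoms and the cyano group have closed on each other. The product carries a five-membered ring.

As drawn, from left to right, this step is a 1,3-dipolar cycloaddition of a nitrile imine to a cyano group.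

How high is the barrier of this step? And what becomes of that number when you change the kind of energy, the level or the medium? You need a convention before any value: unless something else is named, an energy here is an electronic energy at ωB97M-V/def2-TZVP on geometries from B3LYP-D3(BJ)/def2-SVP in the gas phase and a barrier is counted from the complex of the two partners. On that footing the calculation gives a 4.8 kcal/mol barrier at ωB97M-V/def2-TZVP//B3LYP-D3(BJ)/def2-SVP in the gas phase, in electronic energy, above the complex of the two partners.

Now keep the saddle point and change the kind of energy. Zero-point energy is the vibrational energy that a molecule keeps even in its lowest state. With that term included, you get a 4.9 kcal/mol barrier at ωB97M-V/def2-TZVP//B3LYP-D3(BJ)/def2-SVP in the gas phase, in electronic energy with zero-point energy, above the complex of the two partners. What about enthalpy? That route brings a 4.1 kcal/mol barrier at ωB97M-V/def2-TZVP//B3LYP-D3(BJ)/def2-SVP in the gas phase, in enthalpy, above the complex of the two partners. Free energy comes out as a 6.5 kcal/mol barrier at ωB97M-V/def2-TZVP//B3LYP-D3(BJ)/def2-SVP in the gas phase, in free energy (harmonic, 1 atm), above the complex of the two partners. Give the low modes their own treatment, and you read a 6.0 kcal/mol barrier at ωB97M-V/def2-TZVP//B3LYP-D3(BJ)/def2-SVP in the gas phase, in free energy (low modes after Grimme, 1 atm), above the complex of the two partners. Then change the standard state. The harmonic route brings a 6.5 kcal/mol barrier at ωB97M-V/def2-TZVP//B3LYP-D3(BJ)/def2-SVP in the gas phase, in free energy (harmonic, 1 M), above the complex of the two partners, and the route with treated low modes brings a 6.0 kcal/mol barrier at ωB97M-V/def2-TZVP//B3LYP-D3(BJ)/def2-SVP in the gas phase, in free energy (low modes after Grimme, 1 M), above the complex of the two partners.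

Next, hold the geometries and change the level. On the geometries optimised at B3LYP-D3(BJ)/def2-SVP, the saddle point's and those of the minima on both sides, the barrier in electronic energy above the complex of the two partners in the gas phase comes to 4.2 kcal/mol at B3LYP-D3(BJ)/def2-SVP, 3.8 kcal/mol at B3LYP-D3(BJ)/6-31G(d), 5.5 kcal/mol at M06-2X/6-311+G(d,p), 3.1 kcal/mol at PBE0-D3(BJ)/def2-TZVP and 4.8 kcal/mol at ωB97M-V/def2-TZVP. How does each stand against the level of the geometries themselves? For the smaller basis, in electronic energy in the gas phase, the change from B3LYP-D3(BJ)/def2-SVP to B3LYP-D3(BJ)/6-31G(d)//B3LYP-D3(BJ)/def2-SVP moves the barrier, counted from the complex of the two partners, by 0.4 kcal/mol: the two values count as about the same. Next, in electronic energy in the gas phase, the change from B3LYP-D3(BJ)/def2-SVP to M06-2X/6-311+G(d,p)//B3LYP-D3(BJ)/def2-SVP raises the barrier, counted from the complex of the two partners, by 1.3 kcal/mol. And in electronic energy in the gas phase, the change from B3LYP-D3(BJ)/def2-SVP to PBE0-D3(BJ)/def2-TZVP//B3LYP-D3(BJ)/def2-SVP lowers the barrier, counted from the complex of the two partners, by 1.1 kcal/mol.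

What happens once you surround the system with a continuum? Going from the gas phase to a conductor-like polarizable continuum model of acetonitrile at B3LYP-D3(BJ)/def2-SVP, in electronic energy, moves the barrier, counted from the complex of the two partners, by 0.9 kcal/mol: the two values count as about the same. The second model of that solvent is next: going from the gas phase to the SMD (solvation model based on density) continuum model of acetonitrile at B3LYP-D3(BJ)/def2-SVP, in electronic energy, moves the barrier, counted from the complex of the two partners, by 0.7 kcal/mol: the two values count as about the same. Now take the other solvent. Going from the gas phase to a conductor-like polarizable continuum model of toluene at B3LYP-D3(BJ)/def2-SVP, in electronic energy, moves the barrier, counted from the complex of the two partners, by 0.5 kcal/mol: the two values count as about the same. Its second model completes the series: going from the gas phase to the SMD (solvation model based on density) continuum model of toluene at B3LYP-D3(BJ)/def2-SVP, in electronic energy, moves the barrier, counted from the complex of the two partners, by 0.2 kcal/mol: the two values count as about the same.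

Where does the step lead? The step has a -84.6 kcal/mol reaction energy at B3LYP-D3(BJ)/def2-SVP in the gas phase, in electronic energy, between the minima at the two ends of the path. The step has a -89.5 kcal/mol reaction energy at ωB97M-V/def2-TZVP//B3LYP-D3(BJ)/def2-SVP in the gas phase, in electronic energy, between the minima at the two ends of the path.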